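`C/[N:6]=[C:1](\c1ccccn1)[O:9][c:2]1ccccc1>>C[N:6]([C:1](c1ccccn1)=[O:9])[c:2]1ccccc1`

`CC/[C:1](=[N:6]\C)[O:9][c:2]1ccccc1>>CC[C:1]([N:6](C)[c:2]1ccccc1)=[O:9]`

As drawn, from left to right, either reaction is a Chapman rearrangement.

The same core stands in the 2-pyridyl member and the ethyl member: a carbon, C1, double-bonded to a nitrogen, N6, that carries a methyl group, and single-bonded to an oxygen, O9, that carries a phenyl ring through its ring carbon C2. Each starting material is a phenyl imidate. The bond changes are also shared. C2-N6 forms and C2-O9 breaks, which hands the phenyl ring from oxygen to nitrogen. O9-C1 rises to a double bond, and C1-N6 drops to a single bond. The methyl group stays on N6, and the phenyl ring stays intact.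

The one group that differs stands on C1. The 2-pyridyl member has a six-membered pyridine ring there, joined through the ring carbon next to the ring nitrogen. The ethyl member has a two-carbon chain there, joined through its methylene end. C1 keeps all three of its neighbours, and no bond to it forms or breaks. It is bonded directly to N6 and to O9, the two atoms where the phenyl ring's bond is made and lost, so the group sits next to both of them.

Both products are tertiary amides, with the methyl group and the phenyl ring on N6 and a carbonyl made of C1 and O9. The 2-pyridyl member gives an amide of picolinic acid, and the ethyl member an amide of propanoic acid.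

No lower barrier is named where the two lie within 1.0 kcal/mol; one set of geometries, from B3LYP-D3(BJ)/def2-SVP, serves both levels; either member's barrier starts from the reactant at its lowest located minimum; the kind of energy and the medium stay the same throughout: electronic energy, in the gas phase.

The 2-pyridyl member's barrier stands at 39.1 kcal/mol and the ethyl member's at 40.5 kcal/mol at B3LYP-D3(BJ)/def2-SVP; between the two lies a gap of 1.4 kcal/mol, the 2-pyridyl member being the lower.

At ωB97M-V/def2-TZVP the calculation gives 39.1 kcal/mol for the 2-pyridyl member and 40.9 kcal/mol for the ethyl member; the 2-pyridyl member's is the lower by 1.8 kcal/mol.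

Set against B3LYP-D3(BJ)/def2-SVP, ωB97M-V/def2-TZVP moves the 2-pyridyl member's barrier by 0.0 kcal/mol and the ethyl member's by +0.4 kcal/mol; with its sign, as the ethyl member's barrier less the 2-pyridyl member's, the gap reads +1.4 kcal/mol and then +1.8 kcal/mol: a move of 0.4 kcal/mol.

Taking the counted pairs of the class together, 178 pairs of 132 reactions, a gap moves by 0.5 kcal/mol in the median where a barrier moves by 0.5 kcal/mol (sizes alone), and by 1.0 kcal/mol or less in eight pairs of ten; counted over the 99 pairs whose gap is called at B3LYP-D3(BJ)/def2-SVP: the same order at ωB97M-V/def2-TZVP in 79, the other order in none, too close to call in 20; this pair is one of those counted.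

With a further pair of the class in view, take the gap at B3LYP-D3(BJ)/def2-SVP as the estimate of the gap at ωB97M-V/def2-TZVP, usually to within 1.0 kcal/mol; the barriers themselves move no further in this class: 0.5 kcal/mol in the median against 0.5 kcal/mol; none of these numbers says how accurate either level is.

The gap of this pair moves by 0.4 kcal/mol, which lies within the 1.0 kcal/mol that covers eight cases of ten; the pair's order holds: the 2-pyridyl member has the lower barrier at B3LYP-D3(BJ)/def2-SVP and at ωB97M-V/def2-TZVP.

How often such an estimate holds was counted on some computed cases of the class; for further cases it may hold less often.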